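The bonds that form and break belong to this step: `COC(=O)C[C@@H]1CC[C:1](=[O:6])[C@H]1CC1CCCCC1.[RuH:5]<-1<-2<-3<-4<-5<-6(<-[cH]7[c]5([cH]1[c]2([cH]4[c]73C)C)C)[N](S(=O)(C)=O)CC[NH2:3]6>>COC(=O)C[C@@H]1CC[C@@H:1]([OH:6])[C@H]1CC1CCCCC1.[Ru:5]1<-2<-3<-4<-5<-6(<-[c]7([cH]6[c]2([cH]3[c]4([cH]57)C)C)C)[N](CC[NH:3]1)S(=O)(=O)C`. As drawn, C1-H5 and O6-H3 form, and Ru5-H5 and N3-H3 break. In kind, the step is a transfer of two hydrogens, one from ruthenium and one from nitrogen, to a carbonyl group. The carbonyl carbon C1 belongs to a five-membered ring that carries a methyl ester side chain and a cyclohexylmethyl group. The origin of both geometries and energies is a neural network potential, OrbMol v2. An arrow in the drawing marks a ligand atom that lends electrons to the metal, and neighbouring carbons with arrows are held side-on as one unit. In the starting complex Ru5 carries mesitylene and a mesylated ethylenediamine. Before the step, H5 is bonded to Ru5, and H3 is bonded to N3, the amine nitrogen of the diamine, which is itself bonded to Ru5. After the step, C1 is the carbinol carbon of a secondary alcohol, and N3 carries one hydrogen and remains bonded to Ru5.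

Do the two molecules stay apart, or do they lie together? At the start and at the end the two drawn molecules form one complex. Does the hydride travel alone, or do both hydrogens move in one passage? The path runs through to the alcohol, and it is less sure that no ion pair, with the hydride alone moved, lies on the way behind a saddle point of its own. How far has each hydrogen travelled at the saddle point? The hydride still bridges metal and carbon at the saddle point, nearer to carbon, while the proton is on the move. C1-H5 reads 1.23 Å in the transition structure, and Ru5-H5 stands at 1.89 Å at the saddle. N3-H3 measures 1.14 Å at the saddle, and O6-H3 is 1.41 Å at the saddle point. The angle Ru5-H5-C1 is 138° in the transition structure, and at the saddle point the angle N3-H3-O6 comes to 162°. O6-C1 stands at 1.32 Å at the saddle point, and Ru5-N3 measures 2.11 Å at the transition state. No bond lengths are given for the start and the end, as too few were checked.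

OrbMol v2 was fitted to ωB97M-V/def2-TZVPD, and a small network taught at that level on similar steps corrected the electronic energies. Electronic energies hold no zero-point energy, and a hydrogen moves in this step. Gas-phase electronic energy is meant, counted from the first minimum. The step demands a climb of 22.8 kcal/mol to the saddle point. One conformer and arrangement of the partners was followed, and a lower one may exist. Counted from the start, the final form is 7.3 kcal/mol higher. The alcohol complex sits behind a return barrier of 15.5 kcal/mol.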